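The bonds at issue in `COC(=O)C[N+:7](=[CH2:6])[O-:2].C[C:5]#[CH:1]>>COC(=O)C[N:7]1[CH2:6][CH:1]=[C:5](C)[O:2]1` are C6-C1 and O2-C5, which form, and C6-N7 and C1-C5, which are multiple bonds on the left. As drawn, from left to right, this step is a 1,3-dipolar cycloaddition of a nitrone to an alkyne. The nitrone has a carbon-nitrogen double bond, C6-N7, between the unsubstituted methylene end C6 and the positively charged N7; N7 also bears the negatively charged oxygen O2 and a methylene group joined to a methyl ester. The alkyne is propyne, whose triple bond C1-C5 joins the terminal carbon C1, with its one hydrogen, to C5, which bears the methyl group. On the right stands one neutral molecule with a five-membered ring of N7, C6, C1, C5 and O2. The new bond C6-C1 links the methylene end of the nitrone to the terminal alkyne carbon, and the new bond O2-C5 links the oxygen to the methyl-bearing carbon. C6-N7 drops to a single bond, and C1-C5 is a double bond in the product. N7 and O2 carry no formal charge on the right: N7 has three single bonds, to C6, O2 and the ester-bearing methylene, and O2 has two, to N7 and C5. Both levels are run on one set of geometries, from B3LYP-D3(BJ)/def2-SVP; the comparison is of electronic energies in the gas phase; by reaction energy is meant the difference between the separate, relaxed molecules of the two sides. At M06-2X/def2-TZVP this step's reaction energy is -52.7 kcal/mol; at ωB97M-V/def2-TZVP it is -54.6 kcal/mol: a shift of -1.9 kcal/mol. Over 416 counted steps of this class, the median shift is -2.8 kcal/mol, with eight of ten between -3.7 kcal/mol and -1.9 kcal/mol; among those counted, this step lies at the upper end of that span. For a further step in this class, the reaction energy at ωB97M-V/def2-TZVP is estimated as the one at M06-2X/def2-TZVP less 2.8 kcal/mol; 0.9 kcal/mol is the margin, that span's farthest reach from its median; such a margin covers the move from one level to the other and says nothing of the error left at the second. Worked on this step, -52.7 kcal/mol less 2.8 kcal/mol makes -55.5 kcal/mol, against -54.6 kcal/mol at ωB97M-V/def2-TZVP; the two values lie 0.9 kcal/mol apart, inside the margin.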